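`Cc1sc(-c2cccc3ccccc23)cc1C(=O)N1CCC(C[OH:1])CC1.Cn1cc[n+:8]([C:6](C)=O)c1.CC(=O)[O-:5]`

The bonds in question are O1-C6, H1-O5, C6-N8 and O1-H1, in the reaction as drawn: `Cc1sc(-c2cccc3ccccc23)cc1C(=O)N1CCC(C[OH:1])CC1.Cn1cc[n+:8]([C:6](C)=O)c1.CC(=O)[O-:5]>>Cc1sc(-c2cccc3ccccc23)cc1C(=O)N1CCC(C[O:1][C:6](C)=O)CC1.CC(=O)[OH:5].Cn1cc[n:8]c1`. O1-C6 forms and H1-O5 forms; C6-N8 breaks and O1-H1 breaks.

The change drawn is an acyl transfer from an acyl imidazolium ion to an alcohol, with a carboxylate taking the proton.

Which groups sit on these atoms? In the substrate, O1 carries H1 and a methylene group, and that methylene group stands on a ring carbon. This ring holds six atoms, one of them nitrogen. That nitrogen bears a carbonyl group joined to a thiophene ring, which carries a methyl group and a naphthyl group.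

In the acetyl methylimidazolium, C6 carries a methyl group and a double-bonded oxygen, and its remaining bond goes to N8. As drawn, N8 bears the positive formal charge. The imidazolium ring holds five atoms, two of them nitrogen, and the other nitrogen bears a methyl group. In the acetate, O5 bears the negative formal charge, and the carbon beside it carries a methyl group and a second oxygen. In the products, O1 is bonded to C6 in an ester group, O5 carries the former H1, and N8 is a neutral ring nitrogen.

So C6 and H1 each change partner. How far is O1 from C6 at the transition state, and how long is C6-N8 there? Where does H1 stand between O1 and O5? How far has each bond changed, how high is the barrier, and where does the step finish?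

Take C6. In the reactant the calculation returns C6-N8 measuring 1.47 Å at the reactant end. The transition state shows C6-N8 of length 1.55 Å in the transition structure and O1-C6 measuring 1.80 Å at the transition state. In the product the optimised structure has O1-C6 measuring 1.36 Å at the product end.

Now H1. The reactant has O1-H1 measuring 0.99 Å at the reactant end of the path. The saddle point has O1-H1 of length 1.19 Å at the transition state and H1-O5 measuring 1.23 Å at the transition state. The product has H1-O5 measuring 0.98 Å at the product end.

How far has each of these bonds changed at the saddle point? Here, GFN2-xTB provided the Wiberg bond orders. Around O1 the computation yields a bond order of 0.46 for O1-C6 in the transition structure and a bond order of 0.43 for O1-H1. At the two remaining bonds it has a bond order of 0.78 for C6-N8 and a bond order of 0.40 for H1-O5.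

That leaves the energies.

The origin of both energies and geometries is OrbMol v2, a neural network potential. The potential was fitted to ωB97M-V with def2-TZVPD. A small network taught on like steps at the potential's target DFT level adjusted the electronic energies and left the geometries unchanged.

For what comes next, the scale is gas-phase electronic energy, from the starting minimum; in that minimum the molecules form one complex. This step has a barrier of 6.7 kcal/mol. It closes with a reaction energy of -22.6 kcal/mol from start to end of the path, where the products remain together as one complex. Just one starting arrangement and conformer of the partners was followed. Zero-point energy is not part of the electronic energies, while a hydrogen moves in this step. At the end of this path the imidazole has left the carbon; a shallow tetrahedral adduct on the way is not ruled out at the reference level.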